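The ring of atoms in which the bonds change at the saddle point of `C[CH:5]=[CH2:6].C[NH:1][CH3:3]>>C[N:1]=[CH2:3].C[CH2:5][CH3:6]` holds six atoms, in the sequence N1, H1, C5, C6, H3, C3. The steps classed with this one are steps that start from two molecules, taken from a public data set and computed anew; they share one pattern of bonds with it: two carbon-hydrogen bonds form, a carbon-hydrogen bond breaks, a hydrogen-nitrogen bond breaks, a carbon-nitrogen single bond becomes a double bond and a carbon-carbon double bond becomes a single bond. Membership goes by the changing bonds and by which of them share an atom, not by what else the molecules bear; the largest member has 10 non-hydrogen atoms. Of the two molecules, propene carries the carbon-carbon double bond C5-C6: C5 bears one hydrogen and a methyl group, and C6 is the methylene end with two hydrogens. Dimethylamine carries the reacting nitrogen N1, which bears H1, a methyl group and C3. C3 is the carbon of the second methyl group and holds H3 and two further hydrogens. The bond N1-H1 breaks, and H1 forms a new bond to C5, the carbon with the methyl group. The bond C3-H3 breaks, and H3 forms a new bond to C6. C3-N1 rises to a double bond, and C5-C6 drops to a single bond. The new imine has C3 as a methylene end on N1, and N1 now bears no hydrogen. In the propane, C5 is a methylene group with two hydrogens and C6 is a methyl group. In this class two molecules meet at the saddle point; level, geometries and harmonic frequencies: B3LYP-D3(BJ)/def2-SVP; ideal gases, 298.15 K, 1 atm each; barriers count from the separated molecules. To the electronic barrier are added the changes in zero-point energy and thermal enthalpy and the entropy term, which is minus the temperature times the change in entropy. +8.5 kcal/mol: that is the correction of this step, whose barrier is 35.9 kcal/mol in electronic energy and 44.4 kcal/mol in free energy. At the saddle point the two partners travel and tumble as one body; the free motion that is lost shows in the entropy term, +12.5 kcal/mol by itself. +8.4 kcal/mol is the median correction over 51 of the class's steps, and +7.5 kcal/mol to +9.2 kcal/mol holds four in five of them; the step told here lies inside that range. Adding 8.4 kcal/mol to the electronic barrier of each of these steps gave the one in free energy to within 0.9 kcal/mol in at least four cases in five: the margin to keep. Applied here the rule yields 44.3 kcal/mol, the calculation 44.4 kcal/mol; that leaves 0.1 kcal/mol, which is inside the margin. B3LYP-D3(BJ)/def2-SVP puts this step's electronic barrier too low: on the same geometries ωB97M-V/def2-TZVP gives 45.8 kcal/mol.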